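On seeing the two structures, the first thought is of the ring that closes between them: `c1ccc([N+:6](=[CH2:3])[O-:1])cc1.CC(C)[C:2]#[CH:4]>>CC(C)[C:2]1=[CH:4][CH2:3][N:6](c2ccccc2)[O:1]1`. As drawn, from left to right, this step is a 1,3-dipolar cycloaddition of a nitrone to an alkyne. Partner A is `[CH2:3]=[N+:6]([O-:1])c1ccccc1`, which bears O1, C3 and N6, and partner B is `[CH:4]#[C:2]C(C)C`, which bears C2 and C4. In partner A, C3 is a methylene end drawn doubly bonded to N6, and N6 carries the phenyl ring and a formal positive charge, while O1 carries the formal negative charge. In partner B, C2 bears the isopropyl group and C4 is the terminal carbon of the triple bond. Two bonds form, C3-C4 and O1-C2, and the product holds a ring of five atoms: C2, C4, C3, N6 and O1. In that ring C3-N6 drops to a single bond, and C4-C2 is drawn as a double bond in place of a triple one.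

The forecaster reasoned that bending the linear alkyne into its transition-state shape would be costly. The forecaster concluded that the barrier above the complex of the two partners should reflect that cost, with an unactivated alkyl alkyne facing a conjugated aryl nitrone. For the two distances, the forecaster expected the carbon-carbon bond to be more developed than the carbon-oxygen bond. It reasoned that C3-C4 should lead and that the oxygen end should lag, partly because of the isopropyl group on C2. The carbon-oxygen distance was thought to be somewhat the longer of the two. The forecaster also expected both bonds to stand far from their final lengths at the transition state, with the alkyne only partly bent. It concluded that the transition state should lie early on the path of an exothermic ring-forming step.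

The calculation can now be taken item by item. What follows is electronic energy at ωB97M-V/def2-TZVP on geometries from B3LYP-D3(BJ)/def2-SVP in the gas phase, with each barrier counted from the complex of the two partners, wherever nothing else is named. The orbitals of the two molecules open the account. Partner A has the HOMO of partner A at -6.2 eV at B3LYP-D3(BJ)/def2-SVP and the LUMO of partner A at -1.6 eV at B3LYP-D3(BJ)/def2-SVP. Partner B has the HOMO of partner B at -7.3 eV at B3LYP-D3(BJ)/def2-SVP and the LUMO of partner B at 1.0 eV at B3LYP-D3(BJ)/def2-SVP. Set against each other, these levels give one plain comparison: the gap from the HOMO of partner A to the LUMO of partner B at B3LYP-D3(BJ)/def2-SVP, 7.2 eV, is larger than the gap from the HOMO of partner B to the LUMO of partner A at B3LYP-D3(BJ)/def2-SVP, 5.7 eV.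

The next question is what it costs to bring the two partners into their transition-state shapes, and what they give back once they meet. The 9.7 kcal/mol of electronic energy to distort partner A, the 8.2 kcal/mol of electronic energy to distort partner B and the electronic interaction energy of -13.2 kcal/mol between them add up to the barrier of 4.7 kcal/mol in electronic energy above the separated molecules at B3LYP-D3(BJ)/def2-SVP in the gas phase. A continuum medium then enters this same count. At B3LYP-D3(BJ)/def2-SVP, in electronic energy, the SMD (solvation model based on density) continuum model of acetonitrile in place of the gas phase raises the barrier, counted from the separated molecules, by 2.5 kcal/mol. At B3LYP-D3(BJ)/def2-SVP, in electronic energy, the SMD (solvation model based on density) continuum model of toluene in place of the gas phase raises the barrier, counted from the separated molecules, by 1.7 kcal/mol. The same functional and basis set also yield a 13.1 kcal/mol barrier at B3LYP-D3(BJ)/def2-SVP in the gas phase, in electronic energy, above the complex of the two partners. One caution: in a basis of this size each partner borrows the other's basis functions once the two are close, which lowers the complex and the transition state by a few kcal/mol against the separated molecules (basis-set superposition).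

On the shape of the route, the path has a single stage. Along that path the calculation has a 16.8 kcal/mol barrier at ωB97M-V/def2-TZVP//B3LYP-D3(BJ)/def2-SVP in the gas phase, in electronic energy, above the complex of the two partners. The blind forecast of 17.0 kcal/mol for the barrier in electronic energy above the complex of the two partners at ωB97M-V/def2-TZVP//B3LYP-D3(BJ)/def2-SVP in the gas phase turned out 0.2 kcal/mol too high, which counts as a hit. The calculation closes that path with a reaction energy of -48.9 kcal/mol at ωB97M-V/def2-TZVP//B3LYP-D3(BJ)/def2-SVP in the gas phase, in electronic energy, between the minima at the two ends of the path.

The saddle point itself is characterised by a single imaginary frequency of 391i cm-1. Of the stretching of the two forming bonds in the imaginary mode, C3-C4 makes up 74%, and of the stretching of the two forming bonds in the imaginary mode, O1-C2 makes up 26%. Its geometry shows a C3-C4 distance of 2.17 Å at the transition state. The forecast of 2.20 Å for C3-C4 turned out 0.03 Å too long, which counts as a hit. At the oxygen end, the optimised structure has an O1-C2 distance of 2.27 Å. The forecast of 2.32 Å for O1-C2 turned out 0.05 Å too long, which counts as a hit. For comparison, the finished ring has a C3-C4 distance of 1.50 Å at the product end of the path and an O1-C2 distance of 1.37 Å.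

Distances are one measure of the structure, and electron counts are another. The bond orders are of Wiberg's kind, in the IAO basis and the charges are IAO charges, at B3LYP-D3(BJ)/def2-SVP. Of the two new contacts, the bond order of C3-C4 at the transition state, 0.35, is larger than that of O1-C2, 0.24. The bonds that the partners bring along stand at a bond order of 1.37 for C3-N6 at the transition state, a bond order of 2.52 for C4-C2 and a bond order of 1.22 for N6-O1. For the methylene end of partner A, the calculation pairs C3 with a charge of -0.25 e at the reactant end of the path with C3 with a charge of -0.18 e at the transition state. The oxygen end pairs O1 with a charge of -0.51 e at the reactant end of the path with O1 with a charge of -0.47 e at the transition state. Over the whole of each molecule the computed structure has a net charge of -0.02 e on partner A at the transition state and a net charge of 0.02 e on partner B at the transition state.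

There remains the question of how far along the path the saddle point lies. C3-C4 has made 34% of its change in bond order at the transition state, and O1-C2 has made 23% of its change in bond order. The two forming bonds have made 28% of their change in bond order on average, with a synchronicity of 0.81 at the transition state. The blind forecast that the transition state would be early holds: the transition state is early.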